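`C[CH:7]=[N+:6]=[N-:9].CC/[CH:1]=[CH:5]/C=O`

The ring in which everything happens has five atoms: C7, N6 and N9 from `C[CH:7]=[N+:6]=[N-:9]`, and C1 and C5 from `CC/[CH:1]=[CH:5]/C=O`. In the first molecule C7 carries a methyl group and a hydrogen, N6 bears the formal positive charge and the terminal N9 the negative one. In the second, C1 carries the ethyl group and C5 the aldehyde group, and the two are joined by a double bond.

What must change to reach `CC[C@H:1]1[N:9]=[N:6][C@H:7](C)[C@@H:5]1C=O`? The ring closes at two places. C7-C5 forms, and N9-C1 forms. Inside the ring, C7-N6 drops to a single bond and C5-C1 drops to a single bond. In the product N6 and N9 share a double bond and neither bears a formal charge. The product ring holds three carbon atoms and two nitrogen atoms, with the ethyl, aldehyde and methyl groups on three neighbouring carbons.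

Three things are open. How are the bond changes spread along the path? Where on that path does the transition state lie? And how high is the climb to it?

Two conventions come in here. For every measure of bonding, bond orders are Wiberg bond orders in the IAO basis. For every energy, unless something else is named, an energy here is an electronic energy at B3LYP-D3(BJ)/def2-SVP in the gas phase, and a barrier is counted from the complex of the two partners.

The spread of the changes comes up now. In the calculation, along the path the bonds change in one stage. Each new bond has its own marker on that stretch: N9-C1 is half changed at 54% of the stretch of the path in which the bonds change, and C7-C5 is half changed at 57% of that stretch.

Where is the saddle point? The reacting atoms there form a ring of five atoms, with the aldehyde partner s-trans, and the transition state lies at 45% of that stretch. Judged by how far the bond changes have come, the transition state is early.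

What do the two closing distances look like close to that place? The things to look at are the gap between C7 and C5, the gap between N9 and C1, and the bonding that each gap already carries. The computed path shows that at 51% of the stretch of the path in which the bonds change the electronic energy at B3LYP-D3(BJ)/def2-SVP in the gas phase is 13.8 kcal/mol above the complex of the two partners, with C7-C5 at 2.22 Å (bond order 0.39), N9-C1 at 2.06 Å (0.46).

How high is the climb itself? The saddle point stands for a barrier in electronic energy above the complex of the two partners at B3LYP-D3(BJ)/def2-SVP in the gas phase that comes to 14.3 kcal/mol. On the same geometries, a second level of theory yields a barrier in electronic energy above the complex of the two partners at ωB97M-V/def2-TZVP//B3LYP-D3(BJ)/def2-SVP in the gas phase that comes to 15.9 kcal/mol.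

What remains is the product end of the stretch. The same two contacts are the ones to watch there, now as ring bonds of the closing five-membered ring, along with the energy that goes with them. For that end the optimised path has it that at 99% of the stretch of the path in which the bonds change the electronic energy at B3LYP-D3(BJ)/def2-SVP in the gas phase is 16.7 kcal/mol below the complex of the two partners, with C7-C5 at 1.65 Å (bond order 0.90), N9-C1 at 1.58 Å (0.92).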